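Begin at the reactant end of the path, before any bond has started to change, and look at what you have there. It is one molecule, the ester `C[C:9](=[O:5])[O:4][CH2:2][CH2:6]C#N`. Read it from the left: a methyl group on the carbonyl carbon C9, the carbonyl oxygen O5 double-bonded to C9, the ester oxygen O4 singly bonded to C9, and from O4 a chain of two carbons, C2 and then C6, with a cyano group at its end. What comes out of it? Look at the whole step as drawn: `C[C:9](=[O:5])[O:4][CH2:2][CH2:6]C#N>>C[C:9]([OH:5])=[O:4].N#C[CH:6]=[CH2:2]`. Two molecules stand at the other end of the path, the acid `CC(=O)O` and the alkene `C=CC#N`. As drawn, from left to right, this step is an ester pyrolysis (syn elimination of an acid from a carboxylic or carbonic ester).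

So what has to happen to get from the one side to the other? Take the atoms one at a time. H6 starts on C6 and ends on O5, so the H6-C6 bond breaks and the new bond H6-O5 forms. The C2-O4 bond breaks as well: it is the bond that ties the ester oxygen to the chain. That makes two bonds that break and one that forms. Three other bonds stay in place and change their order. C6-C2 rises to a double bond, and that gives the alkene. O4-C9 rises to a double bond, and C9-O5 drops to a single bond. Notice what this does to the two oxygens: O5, the carbonyl oxygen of the ester, ends as the hydroxyl oxygen carrying H6, and O4, the ester oxygen, ends as a carbonyl oxygen of the acid.

What does this step carry at its reacting atoms? C6 bears the cyano group, along with H6 and one hydrogen that stays on it. C2 bears two hydrogens and O4, and it carries no other group. C9 bears the methyl group, which stays on it through the step. In the alkene the cyano group stands on C6, one end of the new double bond, and C2 is the methylene end. All six of these bond changes belong to the same step. Which atoms take part? H6, O5, C9, O4, C2 and C6, and at the saddle point these reacting atoms form a ring of six atoms.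

How far a bond has come means the share that it has made of its change in Wiberg bond order between the path's two ends; energies are electronic, at B3LYP-D3(BJ)/def2-SVP, in the gas phase, counted from the minimum at the reactant end of the path. This step's barrier is 42.2 kcal/mol and its reaction energy +11.4 kcal/mol. The saddle point has H6-O5 at 1.14 Å (bond order 0.51), H6-C6 at 1.50 Å (bond order 0.32) and C2-O4 at 1.76 Å (bond order 0.54). There the three forming and breaking bonds have come 56% of their way on the mean; in its class, 54 steps computed alike, the median is 53% and eight of ten lie between 50% and 55%: this step lies at the upper edge of that span. Cut in two at their median reaction energy, +9.6 kcal/mol, these steps part so: the less uphill half has its saddle points at a median of 52%, the other half at 54%: in this class the two halves do not part clearly; this step is of the more uphill half. Three classes, computed alike and ordered by their median reaction energies, each with that median and, behind it, the median of how far the bonds have come at its saddle points: a 1,3-dipolar cycloaddition of a nitrile oxide to an alkyne, 118 steps: -76.2 kcal/mol, 18%; a 1,3-dipolar cycloaddition of an azide to an alkene, 434 steps: -21.0 kcal/mol, 35%; this step's class, 54 steps: +9.6 kcal/mol, 53%.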